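In `C[CH2:4][OH:7].C1C[C:9](=[O:3])C1>>C[CH:4]=[O:7].C1C[CH:9]([OH:3])C1` the bonds to be made are H4-C9 and H7-O3, and the bonds to be broken are H4-C4 and O7-H7. As drawn, from left to right, this step is an uncatalysed transfer of two hydrogens from an alcohol to a carbonyl group. On the left, C4 of `C[CH2:4][OH:7]` carries a methyl group, H4 and O7, and O7 carries H7. In `[O:3]=[C:9]1CCC1`, C9 is the carbonyl carbon, double-bonded to O3. H4 moves from C4 to C9, while H7 moves from O7 to O3. C4-O7 rises to a double bond and C9-O3 drops to a single bond. The four-membered ring of `O=C1CCC1` is drawn again in `OC1CCC1`, and the other product, `CC=O`, keeps the methyl group.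

The saddle point of this step and the minima on both sides were optimised at B3LYP-D3(BJ)/def2-SVP. Energies at PBE0-D3(BJ)/def2-SVP and at ωB97X-D/def2-SVP are single points on those geometries. How high is the barrier at the level of the geometry, what does each single point give, and how far apart do the numbers lie? Energies are given in electronic energy at B3LYP-D3(BJ)/def2-SVP in the gas phase and a barrier is counted from the separated molecules, unless something else is named. At the level of the geometry, the calculation arrives at a 22.3 kcal/mol barrier above the separated molecules, in electronic energy at B3LYP-D3(BJ)/def2-SVP in the gas phase. The next single point gives a 20.0 kcal/mol barrier above the separated molecules, in electronic energy at PBE0-D3(BJ)/def2-SVP//B3LYP-D3(BJ)/def2-SVP in the gas phase. The remaining single point gives a 26.0 kcal/mol barrier above the separated molecules, in electronic energy at ωB97X-D/def2-SVP//B3LYP-D3(BJ)/def2-SVP in the gas phase.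

What reaction energy belongs to the two sides of the equation? The level of the geometry yields a 3.9 kcal/mol reaction energy between the separate, relaxed molecules of the two sides, in electronic energy at B3LYP-D3(BJ)/def2-SVP in the gas phase. The next entry is a 3.8 kcal/mol reaction energy between the separate, relaxed molecules of the two sides, in electronic energy at PBE0-D3(BJ)/def2-SVP//B3LYP-D3(BJ)/def2-SVP in the gas phase. The remaining entry is a 3.7 kcal/mol reaction energy between the separate, relaxed molecules of the two sides, in electronic energy at ωB97X-D/def2-SVP//B3LYP-D3(BJ)/def2-SVP in the gas phase.

How large is the shift in the barrier for each single point, taken in the same sequence? From B3LYP-D3(BJ)/def2-SVP to PBE0-D3(BJ)/def2-SVP//B3LYP-D3(BJ)/def2-SVP the barrier, counted from the separated molecules, falls by 2.3 kcal/mol; both barriers are in electronic energy in the gas phase. From B3LYP-D3(BJ)/def2-SVP to ωB97X-D/def2-SVP//B3LYP-D3(BJ)/def2-SVP the barrier, counted from the separated molecules, rises by 3.7 kcal/mol; both barriers are in electronic energy in the gas phase.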